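We start at the whiteboard with the reaction as drawn: `CC[N@@H+:8]([O-:7])[C:4](N)=O>>CC[NH:8][O:7][C:4](N)=O`. Which atom around the charged nitrogen centre of this urea-like molecule, perhaps the anionic oxygen, shifts the most toward positive charge on the way to the transition state?

On the left we have an ethyl group, a hydrogen, an oxide oxygen and a carbamoyl group, all on one ammonium nitrogen. On the right the carbamoyl group sits on the oxygen, and the nitrogen, now neutral, keeps its ethyl group, its hydrogen and its bond to oxygen. In the drawing the carbamoyl carbon migrates from nitrogen to the neighbouring oxygen: C4-O7 forms and N8-C4 breaks.

The IAO charges on the labelled atoms, at B3LYP-D3(BJ)/def2-SVP, in e, each at the reactant end of the path, at the transition state and at the product end: N8 0.10, 0.01, -0.21; C4 0.47, 0.56, 0.57; O7 -0.66, -0.50, -0.29.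

O7 is the oxide oxygen, drawn with the formal negative charge and bonded only to the ammonium nitrogen on the reactant side. In the calculation, the largest shift toward positive charge among the labelled atoms on the way to the transition state is O7's: 0.16 e.

Bond by bond, the Wiberg order (IAO basis, at B3LYP-D3(BJ)/def2-SVP) at these three places: C4-O7 0.07, 0.47, 1.02; N8-C4 0.77, 0.68, 0.02.

C4-O7 joins the carbonyl carbon of the carbamoyl group to the oxide oxygen, and N8-C4 is the link of that same carbon to the ammonium nitrogen. For this pair we read that at the transition state C4-O7, which forms, has gone through 42% of its change in bond order, the most among the bonds that form or break, and N8-C4, which breaks, through 12%, the least. A synchronicity of 1 would mean that the bonds that form or break (C4-O7 and N8-C4) have all gone through the same share of their change in bond order at the transition state; it is 0.45. The carbamoyl carbon C4 is the atom shared by the two bonds, and we look at its motion at the saddle point: C4-O7 makes up 82% of the stretching of the two forming and breaking bonds in the transition state's imaginary mode (388i cm-1): the largest share. We bring the oxide oxygen of the charges and the bond orders onto one drawing: O7 is an end of C4-O7, the bond that has come furthest.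

For the migration of the carbamoyl group from nitrogen to oxygen, the computed path has a barrier in electronic energy above the minimum at the reactant end of the path at ωB97M-V/def2-TZVP//B3LYP-D3(BJ)/def2-SVP in the gas phase that comes to 18.8 kcal/mol.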